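How close can a forecast made from the structures alone come to the calculation for this bridged lactone?

Let us go through it slowly. The forecaster could see the structures, the bonds that change, the level and the medium; it could see no number of the calculation. The step as drawn is `O=[C:10]1[O:1][C@H:4]2[CH:3]=[CH:7][C@:8]1(F)[C:9](c1ccccn1)=[CH:11]2>>O=[C:10]=[O:1].F[c:8]1[cH:7][cH:3][cH:4][cH:11][c:9]1-c1ccccn1`.

As drawn, from left to right, this step is a retro-Diels-Alder loss of carbon dioxide from the bicyclic adduct of a 2-pyrone and an alkyne.

Now read the reactant atom by atom. C10 is the carbonyl carbon, bonded to O1 and to the bridgehead C8. O1 is bonded in turn to the other bridgehead, C4. C10 and O1 therefore bridge C8 and C4 across the carbocycle made of C3, C4, C7, C8, C9 and C11. C8 bears the fluorine, C9 bears the pyridyl group, and the drawing has double bonds at C7-C3 and C9-C11. The bonds C8-C10 and C4-O1 break, which releases the bridge as `O=C=O` and leaves the carbocycle as a ring of `Fc1ccccc1-c1ccccn1`.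

From these structures the forecaster expected a strong driving force, with a fully aromatic ring and a very stable linear molecule on the product side. It reasoned that a strongly exothermic fragmentation should not push the transition state far toward the products. It also reasoned that both bonds should stretch well beyond their normal lengths before the new ring could offer any stabilization, and it concluded that the geometry would be central. The forecaster reasoned that the pyridyl group would lower the barrier modestly. The barrier was thought to be typical of bridged lactones that fragment to gain an aromatic ring. The forecaster guessed a value for the barrier and a value each for the two breaking bonds.

Now for the calculation. The transition state on this path has a single imaginary frequency of 569i cm-1, and the path runs in one stage.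

Take C8-C10. The optimised structures show a C8-C10 distance of 1.56 Å at the reactant end of the path and a C8-C10 distance of 1.74 Å at the transition state. The forecast of 2.22 Å for C8-C10 is 0.48 Å longer than the calculated value.

The other breaking bond is C4-O1. Here the calculation has a C4-O1 distance of 1.47 Å at the reactant end of the path and a C4-O1 distance of 1.91 Å at the transition state. The forecast of 2.10 Å for C4-O1 is 0.19 Å longer than the calculated value.

How high is the climb? For this question, the level is ωB97M-V/def2-TZVP//B3LYP-D3(BJ)/def2-SVP in the gas phase and the energies are given in electronic energy, unless something else is named; a barrier is counted from the minimum at the reactant end of the path. The computed climb is a barrier in electronic energy above the minimum at the reactant end of the path at ωB97M-V/def2-TZVP//B3LYP-D3(BJ)/def2-SVP in the gas phase that comes to 17.1 kcal/mol. The blind forecast of 28.0 kcal/mol for the barrier in electronic energy above the minimum at the reactant end of the path at ωB97M-V/def2-TZVP//B3LYP-D3(BJ)/def2-SVP in the gas phase lies 10.9 kcal/mol over the calculated value. The step as a whole has a reaction energy in electronic energy between the minima at the two ends of the path at ωB97M-V/def2-TZVP//B3LYP-D3(BJ)/def2-SVP in the gas phase that comes to -50.7 kcal/mol.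

How far have the bonds come at the top of that climb? The charges are IAO charges and the bond orders are of Wiberg's kind, in the IAO basis, at B3LYP-D3(BJ)/def2-SVP. The two breaking bonds show a bond order of 0.64 for C8-C10 at the transition state and a bond order of 0.46 for C4-O1. C8-C10 has covered 26% of the way to its product bond order, and C4-O1 has covered 48% of the way to its product bond order. At the transition state, C8-C10 is less advanced than C4-O1. As for the sequence along the path, along the path C4-O1 changes before C8-C10. Turning to the motion at the saddle, of the stretching of the two breaking bonds in the imaginary mode, C4-O1 makes up 57%.

Around the carbocycle, the calculation has a bond order of 1.73 for C7-C3 at the transition state and a bond order of 1.63 for C9-C11. The link that stays within the departing fragment shows a bond order of 1.39 for O1-C10.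

The charges on the bridge atoms can be read in pairs. O1 carries -0.33 e on O1 at the reactant end of the path and -0.39 e on O1 at the transition state, and C10 carries 0.50 e on C10 at the reactant end of the path and 0.51 e on C10 at the transition state.

That leaves the position of the transition state on the path. The two breaking bonds have made 37% of their change in bond order on average. The blind forecast that the transition state would be central does not hold: the transition state is early.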